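Which bonds have to be made and which broken in `[CH:4]#[N+:7][NH-:6].C[C:3](c1cccs1)=[O:9]>>C[C@@:3]1(c2cccs2)[NH:6][N:7]=[CH:4][O:9]1`? The step drawn here, read from left to right, is a 1,3-dipolar cycloaddition of a nitrile imine to a carbonyl group. Look at the left side and you find two molecules. The smaller one, `[CH:4]#[N+:7][NH-:6]`, is a chain of three atoms: C4 carries one hydrogen and a triple bond to N7, N7 has the formal positive charge, and N6 carries one hydrogen and the formal negative charge. The other, `C[C:3](=[O:9])c1cccs1`, is a ketone: its carbonyl carbon C3 is double-bonded to O9 and bears a methyl group and a thiophene ring, attached through the ring carbon next to sulfur. What has to be made? Two new bonds: C4-O9 forms between the end carbon of the chain and the carbonyl oxygen, and N6-C3 forms between the end nitrogen and the carbonyl carbon. What has to be broken? No bond breaks. C4-N7 drops to a double bond, and O9-C3 drops to a single bond. Where do you end up? In `C[C@@:3]1(c2cccs2)[NH:6][N:7]=[CH:4][O:9]1`, a five-membered ring of C3, N6, N7, C4 and O9 with no formal charges, and with C3 drawn as a stereocentre. Each barrier stands above the separated molecules; the structures are the gas-phase ones throughout, and a solvent model is laid on them in single-point calculations; all barriers rest on electronic energies from B3LYP-D3(BJ)/def2-SVP. From the gas phase to a conductor-like polarizable continuum model of toluene this step's barrier goes from 7.2 kcal/mol to 9.5 kcal/mol, and the shift is +2.3 kcal/mol. In the class as counted, 54 steps, the median of the shifts is +1.6 kcal/mol, and +1.0 kcal/mol to +2.1 kcal/mol is the span of eight in ten; this step is one of the counted; it lies above that span. Turning to a further step of this class, the barrier in the conductor-like model of toluene is estimated as the one in the gas phase plus 1.6 kcal/mol, in most cases within 0.6 kcal/mol (so far does the span reach from its median); no error of a continuum model is in that margin, only the spread of the shift. With this step's own numbers the rule reads 7.2 kcal/mol plus 1.6 kcal/mol, or 8.8 kcal/mol; computed in the conductor-like model of toluene, the barrier is 9.5 kcal/mol; the gap, 0.7 kcal/mol, lies outside the margin; with nothing added the gap would be 2.3 kcal/mol.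

How often such an estimate holds was counted on some computed cases of the class; for further cases it may hold less often.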